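`CC(C)/[CH:7]=[S+:8]/[O-:3].Fc1ccccc1[CH:5]=[CH2:2]`

Two bonds have to be made, C7-C2 and O3-C5, and two double bonds have to give way to them, as the reaction drawn here requires: `CC(C)/[CH:7]=[S+:8]/[O-:3].Fc1ccccc1[CH:5]=[CH2:2]>>CC(C)[C@@H:7]1[S:8][O:3][C@H:5](c2ccccc2F)[CH2:2]1`. The step drawn here, read from left to right, is a 1,3-dipolar cycloaddition of a sulfine (a thiocarbonyl oxide) to an alkene. This sulfine has two forms, and this step starts from the one with the larger group on carbon across from the oxygen; its barrier and reaction energy count from that form alone.

What does the sulfine bring? The sulfine `CC(C)/[CH:7]=[S+:8]/[O-:3]` is a chain of three atoms: C7, S8 and O3. C7 carries one hydrogen and an isopropyl group, and a double bond joins it to S8. S8 bears the positive formal charge. O3, singly bonded to S8, bears the negative one.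

What does the alkene bring? The alkene `[CH2:2]=[CH:5]c1ccccc1F` brings the double bond C2-C5. C2 is a methylene end with two hydrogens. C5 carries one hydrogen and a benzene ring, and that ring has a fluorine on the carbon next to the point of attachment.

Which end joins which? The methylene end C2 joins the sulfine carbon C7 through the new bond C7-C2. The oxygen O3 joins C5, the carbon with the aryl ring, through the new bond O3-C5.

What becomes of the two double bonds? C7-S8 drops to a single bond, and C2-C5 drops to a single bond.

What is new in the product? The product `CC(C)[C@H:7]1[CH2:2][C@@H:5](c2ccccc2F)[O:3][S:8]1` is a neutral, saturated five-membered ring with sulfur and oxygen side by side, and the formal charges are gone. C7 and C5 are now stereocentres.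

The two barriers told here count from the separated molecules; in this class two molecules meet at the saddle point; all at B3LYP-D3(BJ)/def2-SVP, geometries and harmonic frequencies too, as ideal gases at 298.15 K and 1 atm each. Zero-point energy, thermal enthalpy and entropy all change on the way up; the first two changes, and minus the temperature times the third, make the electronic barrier a free energy of activation. In electronic energy the barrier is 3.8 kcal/mol, in free energy 19.1 kcal/mol: this step's correction comes to +15.3 kcal/mol. Two molecules become one unit at the saddle point, so free motion turns into vibration: the entropy term alone comes to +14.4 kcal/mol. Over 491 counted steps of the class: a median correction of +14.9 kcal/mol, +14.0 kcal/mol to +15.8 kcal/mol for four in five; this step's correction lies inside that range. An estimate for a further step of the class: its electronic barrier and 14.9 kcal/mol on top, give or take 0.9 kcal/mol; at least four counted steps in five bear that out. Here: 3.8 kcal/mol plus 14.9 kcal/mol makes 18.7 kcal/mol, against 19.1 kcal/mol computed: 0.4 kcal/mol apart, inside the margin. The def2-SVP basis is too small for the bonds of oxidised sulfur. B3LYP-D3(BJ)/def2-SVP puts this step's electronic barrier too low: on the same geometries ωB97M-V/def2-TZVP gives 15.4 kcal/mol.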